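`CC(=O)[N:6]=[S@@:3](C1CC1)[CH2:1][C:4](C)=[CH2:5]`

Bonds to make and break: C5-N6 and C1-S3, in `CC(=O)[N:6]=[S@@:3](C1CC1)[CH2:1][C:4](C)=[CH2:5]>>CC(=O)[N:6]([CH2:5][C:4](C)=[CH2:1])[S:3]C1CC1`. As drawn, from left to right, this step is a [2,3] rearrangement of an allyl sulfilimine to an N-allyl sulfenamide.

The reactant is a single neutral molecule built around sulfur S3, with no formal charge drawn on any atom and a defined configuration marked at S3. A cyclopropyl group sits on S3, and a double bond joins S3 to N6, the nitrogen that bears the acetyl group. The allyl chain runs C1, C4, C5. C1 is the methylene bonded to S3, C4 bears a methyl group, and C5 is the terminal methylene, drawn double-bonded to C4.

The product is again a single neutral molecule. Here the new bond C5-N6 ties the far end of the chain to the nitrogen, and C1-S3 is lost. C4-C1 rises to a double bond, and C5-C4 drops to a single bond. C1 is the terminal methylene on this side, and C5 is the methylene on nitrogen. N6 has three single bonds, to S3, to C5 and to the acetyl carbon. The sulfur-nitrogen bond, drawn double in the reactant, is drawn single in the product, and S3 carries no configuration mark there.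

Energies, geometries and harmonic frequencies alike come from B3LYP-D3(BJ)/def2-SVP, gas phase; each reaction energy is the difference between the reactant and the product, each at its lowest located minimum: what the product side has, less what the reactant side has; throughout this class one molecule becomes another. The electronic reaction energy of this step, -29.0 kcal/mol, becomes -27.6 kcal/mol with zero-point energy: the correction amounts to +1.4 kcal/mol. Every vibration keeps some energy even at absolute zero, its zero-point energy, and the correction is the change of that energy; as many molecules leave as entered, and what changes is how stiff the vibrations are. Class aside, over 17,607 computed steps in which one molecule becomes another, none larger than 26 non-hydrogen atoms, the corrections have 0.0 kcal/mol as their median, and four in five of them lie from -0.9 kcal/mol to +1.9 kcal/mol; without a class to go by, the rule by the count of molecules gives the estimate: the electronic reaction energy itself, with a margin of 1.9 kcal/mol. In this class by itself 70 steps are counted: a median correction of +1.1 kcal/mol, with four in five from +0.6 kcal/mol to +1.3 kcal/mol; this step's own correction lies over that range. With the class known, add 1.1 kcal/mol to a further step's electronic reaction energy to get the one with zero-point energy, with a margin of 0.5 kcal/mol, and at least four in five of the counted corrections lie that near the median; it is the correction's spread that the margin measures: how accurate the reaction energy is at this level is another matter. Here the rule by the count of molecules leaves -29.0 kcal/mol as it stands, and the calculation gives -27.6 kcal/mol: a gap of 1.4 kcal/mol, inside that rule's margin of 1.9 kcal/mol. Worked with the class's median, -29.0 kcal/mol plus 1.1 kcal/mol comes to -27.9 kcal/mol, which lies 0.3 kcal/mol from the computed -27.6 kcal/mol, inside the class's margin of 0.5 kcal/mol; the nearer estimate is the class's; since the class's margin is the longer side of the class's range, a step beyond the end nearer the median can still lie inside that margin. Oxidised sulfur needs a larger basis than def2-SVP. B3LYP-D3(BJ)/def2-SVP puts this step's electronic reaction energy too low: on the same geometries ωB97M-V/def2-TZVP gives -22.1 kcal/mol.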